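I read the structures as drawn. One reactant is `C[C:2](O)=[O:9]`. Its C2 carries a methyl group, a hydroxyl group and the doubly bonded O9. The other reactant is `[H]/N=[C:1](\N)[O:7]N`. Its C1 carries an imine nitrogen, an amino group and O7, and O7 in turn holds an amino group of its own. The product is one molecule, `[H]/N=[C:1](\N)[O:9][C@:2](C)(O)[O:7]N`.

Now I list the changes. In the product C2 is bonded to O7, so C2-O7 forms. C1 is bonded to O9, so O9-C1 forms. C1 and O7 are not bonded in the product, so C1-O7 breaks. C2-O9 drops to a single bond. The four reacting atoms are C1, O7, C2 and O9, and they make a ring of four atoms at the transition state. In effect the carbonyl group of the acid is set between C1 and O7.

What do I want to know? How long are the three forming and breaking bonds at the saddle point? How does the breaking bond at C1 compare with the new bond at C1? How high is the barrier, and which side is the better one in energy?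

Bond orders (Wiberg, IAO basis) and IAO charges are ours, at B3LYP-D3(BJ)/def2-SVP on the geometries of the RGD1 data set. The saddle point and the energies are that set's own: electronic energies at B3LYP-D3/TZVP in the gas phase, each side as the set optimised it, each molecule on its own. The set assigned the saddle point to this reaction with a trained classifier, and it reports no path followed from it at a DFT level.

I take the distances. The optimised saddle point has lengths of 1.70 Å for C2-O7 and 1.88 Å for O9-C1 and 1.84 Å for C1-O7 at the transition state. Next I look at C1, which exchanges one oxygen for another. On these two bonds: at the transition state, C1-O7 is further along than O9-C1. In shares of change, C1-O7 stands at 58% of its change in bond order at the transition state, and O9-C1 stands at 35% of its change in bond order. What about the second new bond, the one at C2? Here C2-O7 stands at 57% of its change in bond order. And the carbonyl bond itself? The calculation finds C2-O9 with a bond order of 1.28.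

Where does the saddle point stand between the two sides? Averaged, the three forming and breaking bonds have made 50% of their change in bond order on average, and the transition state is central.

Now the energies. The four-membered ring comes with a barrier above the separate reactants that comes to 45.3 kcal/mol. Next comes a reaction energy of -8.0 kcal/mol. For the way back, the computed figure is a 53.2 kcal/mol reverse barrier above the product.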